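`C/[C:7](O)=[CH:5]/[C:1](N)=[C:4](\C)N`

In this case, every carbon of the four-carbon chain but one carries a group other than hydrogen. The chain ends are C7 and C4. C7 bears a methyl group and a hydroxyl group, and C4 bears a methyl group and an amino group. C1, the neighbour of C4, bears an amino group, and C5, the neighbour of C7, bears only hydrogen. The step as drawn is `C/[C:7](O)=[CH:5]/[C:1](N)=[C:4](\C)N>>C[C@@:7]1(O)[CH:5]=[C:1](N)[C@:4]1(C)N`. C7 and C4 are joined by a new bond, so a four-membered ring closes. C1-C5 rises to a double bond, while C1-C4 and C7-C5 each drop to a single bond. The ring then holds C7, C5, C1 and C4, with C5 and C1 as its double-bonded pair. C7 keeps its methyl and hydroxyl groups, and C4 keeps its methyl and amino groups.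

From these structures one would expect a costly closure. The forecaster reasoned that the ring would form at the expense of the conjugation between the two double bonds. It argued that donors on both ends would supply no push-pull polarization to lower the barrier. The forecaster assumed that the reactant minimum would be an extended conformer, and that the twist into a bent arrangement would count in the barrier. The step should be endothermic, so the transition state should resemble the product and come late. One set of bond changes should give one smooth rise to a single maximum and one stage.

The bond to look at is C7-C4. Unless something else is named, an energy here is an electronic energy at B3LYP-D3(BJ)/def2-SVP in the gas phase, and a barrier is counted from the minimum at the reactant end of the path. Bond orders are Wiberg bond orders in the IAO basis. For the distance between C7 and C4, at 24% of the stretch of the path in which the bonds change the electronic energy at B3LYP-D3(BJ)/def2-SVP in the gas phase is 40.8 kcal/mol above the minimum at the reactant end of the path, with C7-C4 at 2.47 Å (bond order 0.19). Where does the transition state lie in the making of C7-C4? The transition state comes at 45% of the stretch of the path in which the bonds change. The calculation puts the saddle point at a barrier of 45.1 kcal/mol in electronic energy above the minimum at the reactant end of the path at B3LYP-D3(BJ)/def2-SVP in the gas phase. Beside this value stands a barrier of 46.9 kcal/mol in electronic energy above the minimum at the reactant end of the path at ωB97M-V/def2-TZVP//B3LYP-D3(BJ)/def2-SVP in the gas phase. On the height of the saddle point, the blind forecast of 39.0 kcal/mol for the barrier in electronic energy above the minimum at the reactant end of the path at B3LYP-D3(BJ)/def2-SVP in the gas phase lies 6.1 kcal/mol under the calculated value. The blind forecast that the transition state would be late does not hold: judged by how far the bond changes have come, the transition state is central. Returning to C7-C4, at 49% of the stretch of the path in which the bonds change the electronic energy at B3LYP-D3(BJ)/def2-SVP in the gas phase is 44.9 kcal/mol above the minimum at the reactant end of the path, with C7-C4 at 2.21 Å (bond order 0.45). At 49% of that stretch the path is not yet at its end: the energy there lies 31.0 kcal/mol above the minimum at the product end of the path. The calculation gives a reaction energy of 13.9 kcal/mol in electronic energy between the minima at the two ends of the path at B3LYP-D3(BJ)/def2-SVP in the gas phase. The blind forecast that the path would run in one stage holds: the path has a single stage.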